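`CO[C:4]1=[N:6][C@@H:3](c2ccc(C(F)(F)F)cc2)[CH2:5]1`

Bonds to account for: C5-C3 breaks, C5-C4 rises to a double bond, N6-C3 rises to a double bond, and C4-N6 drops to a single bond. As drawn, that makes one bond broken, none newly formed and three changing order, all in one step: `CO[C:4]1=[N:6][C@@H:3](c2ccc(C(F)(F)F)cc2)[CH2:5]1>>CO[C:4](/[N:6]=[CH:3]/c1ccc(C(F)(F)F)cc1)=[CH2:5]`.

The reactant, `COC1=N[C@@H](c2ccc(C(F)(F)F)cc2)C1`, is a four-membered ring of three carbons and one nitrogen, with one double bond inside the ring. Going round the labelled drawing, `CO[C:4]1=[N:6][C@@H:3](c2ccc(C(F)(F)F)cc2)[CH2:5]1`: C4 is double-bonded to N6, N6 is joined to C3, C3 to C5, and C5 back to C4.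

Now the groups on those atoms. C4 carries the methoxy group through its oxygen and has no hydrogen. C3 carries one hydrogen and a phenyl ring with a trifluoromethyl group para to the point of attachment, and it is the one stereocentre in the drawing. C5 is a plain methylene with two hydrogens. N6 has no group of its own, only its two ring neighbours.

The product, `C=C(/N=C/c1ccc(C(F)(F)F)cc1)OC`, labelled `CO[C:4](/[N:6]=[CH:3]/c1ccc(C(F)(F)F)cc1)=[CH2:5]`, has the same atoms and no ring left from the original four. Its chain runs C5, C4, N6, C3, with a double bond at each end of the chain and a single bond in the middle. C3 and C5, neighbours in the ring, now stand at opposite ends of that chain. C5 is a terminal methylene end. The methoxy group stays on C4, between that methylene end and N6. C3 keeps its hydrogen and its aryl ring, with the trifluoromethyl group still para on that ring, and it is a stereocentre no longer.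

This reaction's class has a card, which rests on 41 reactions of our own computing; each is, as drawn, a four-electron ring opening of a 1-azetine, and has a path that joins its two ends; all of them are computed here along the path that forms the new carbon-nitrogen double bond in the (E) form, and start from a 2-methoxy-1-azetine with a group at position 4; of this reaction the same holds, and the card was counted without it. The level is ωB97M-V/def2-TZVP//B3LYP-D3(BJ)/def2-SVP in the gas phase, the energies are electronic, and a barrier counts from the minimum at the reactant end of the path. From 27.7 kcal/mol to 38.9 kcal/mol run the middle eight tenths of the card's barriers; their median, 34.8 kcal/mol, is what the card estimates for this reaction. The card's test on itself: each member is left out in turn and given the median of the others; the mean absolute error is 2.9 kcal/mol, and 54% of the estimates lie within two kcal/mol. This reaction's calculated barrier is 34.6 kcal/mol. This barrier lies inside the span in which eight of ten of the card's barriers lie. The estimate is 0.2 kcal/mol too high; this miss is smaller than the card's mean error, 2.9 kcal/mol. At the saddle point, for C5-C3 eight of ten of the card's reactions have 2.12 Å to 2.17 Å; their median, the estimate, is 2.16 Å, and the calculation gives 2.16 Å, 0.00 Å from it. The saddle point is central, judged by how far the bond changes have come.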